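`O=C(C(F)(F)F)[C:1]1=[C:9](C(F)(F)F)[C@H:2]2CC[C@@H:4]1[C:8]2=[O:3]>>[O+:3]#[C-:8].O=C(C(F)(F)F)[C:1]1=[CH:4]CC[CH:2]=[C:9]1C(F)(F)F`

`Fc1cccc([C:1]2=[C:9](C(F)(F)F)[C@@H:2]3CC[C@H:4]2[C:8]3=[O:3])c1>>[O+:3]#[C-:8].Fc1cccc([C:1]2=[CH:4]CC[CH:2]=[C:9]2C(F)(F)F)c1`

Each of the two reactions drawn here, read from left to right, is a cheletropic loss of carbon monoxide from a cyclic ketone to a diene.

What stays the same in both reactions is the skeleton and the set of bonds that change. The reactant of the trifluoroacetyl member and that of the 3-fluorophenyl member are each a bridged bicyclic ketone with seven ring carbons. The bridgehead atoms C2 and C4 are joined by three bridges: the carbonyl carbon C8, which bears O3; a chain of two methylene groups; and the alkene unit C1-C9, with C1 bonded to C4 and C9 bonded to C2. A trifluoromethyl group stands on C9 in both reactants. In each reaction C4-C8 breaks and C2-C8 breaks, and C8 and O3 leave as carbon monoxide, with C8-O3 rising to a triple bond. In the remaining ring, C4-C1 rises to a double bond, C9-C2 rises to a double bond, and C1-C9 drops to a single bond. The one group that is changed stands on C1: the trifluoroacetyl member has a trifluoroacetyl group there, attached through its carbonyl carbon, and the 3-fluorophenyl member has a 3-fluorophenyl group, attached through a ring carbon. C1 is bonded to C4, so the group stands next to an atom that loses a bond. The other product of each reaction is a diene, a six-membered carbon ring with two double bonds, which carries the changed group and the trifluoromethyl group on neighbouring ring carbons.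

Each structure is optimised at B3LYP-D3(BJ)/def2-SVP, and the harmonic frequencies are computed on it at the same level; gaps of 1.0 kcal/mol or less are left uncalled; the level and the medium stay the same throughout: B3LYP-D3(BJ)/def2-SVP, in the gas phase; a barrier means, for both members, the height above the reactant at its lowest located minimum; a zero-point-corrected energy holds the electronic energy and the zero-point energy of the harmonic vibrations.

In electronic energy the calculation gives 31.8 kcal/mol for the trifluoroacetyl member and 35.4 kcal/mol for the 3-fluorophenyl member, a gap of 3.6 kcal/mol with the trifluoroacetyl member as the lower.

In the zero-point-corrected energy, the trifluoroacetyl member has a barrier of 29.3 kcal/mol and the 3-fluorophenyl member one of 32.8 kcal/mol; the trifluoroacetyl member's is the lower by 3.5 kcal/mol.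

The change from electronic energy to the zero-point-corrected energy moves the trifluoroacetyl member's barrier by -2.5 kcal/mol and the 3-fluorophenyl member's by -2.6 kcal/mol; the gap, the 3-fluorophenyl member's barrier less the trifluoroacetyl member's, goes from +3.6 kcal/mol to +3.5 kcal/mol: a move of 0.1 kcal/mol.

For the 320 pairs counted in this class, which 264 reactions make up, 2.6 kcal/mol is the median size of a barrier's move and 0.1 kcal/mol that of a gap's; eight of ten gaps move by 0.2 kcal/mol or less; among the 131 pairs with a called gap in electronic energy the order is the same in the zero-point-corrected energy for 125, the other way round for none and too close to call for 6; this pair is one of those counted.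

Turning to a further pair of the class, the gap in the zero-point-corrected energy is estimated as the gap in electronic energy, plus or minus 0.2 kcal/mol in eight cases of ten; a single barrier is another matter: its median move, 2.6 kcal/mol, is at least twice the gap's, 0.1 kcal/mol; these numbers leave aside how near the harmonic treatment comes to the truth.

Worked on this pair: a move of 0.1 kcal/mol, within the allowance of 0.2 kcal/mol; and the order stands: the lower barrier is the trifluoroacetyl member's in electronic energy and in the zero-point-corrected energy.

How often such an estimate holds was counted on some computed cases of the class; for further cases it may hold less often.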